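The ring to hold on to is the one the reacting atoms make at the transition state of `FC(F)(F)[N+:6](=[O:4])[O-:8].[CH:7]#[CH:2]>>FC(F)(F)[N:6]1[O:4][CH:7]=[CH:2][O:8]1`: five atoms, running N6, O4, C7, C2, O8 and back to N6. Left side, two molecules. One is a nitro compound: N6 carries a trifluoromethyl group, a double bond to O4 and a single bond to O8, with a formal plus on N6 and a formal minus on O8. The other is acetylene, with C7 and C2 joined by a triple bond and one hydrogen on each. Right side, one molecule.

So what has to happen? Each oxygen needs a carbon: O4 ends up on C7, O8 on C2. Two bonds form, O4-C7 and O8-C2, in the same step. O4-N6 drops to a single bond and C7-C2 drops to a double bond. Check the count as drawn: two pi bonds are gone, two sigma bonds are new, and no bond breaks. N6 keeps its three neighbours, so the product as drawn is a five-membered ring, with both formal charges gone.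

Booking the electrons with curved arrows: a lone pair on O8 becomes the new O8-C2 bond, a pi pair of the triple bond becomes the new O4-C7 bond, and the pi pair of the nitrogen-oxygen double bond ends as a lone pair on N6. That closes the count on every atom of the ring.

Energies are electronic, at B3LYP-D3(BJ)/def2-SVP; the barrier is counted from the complex of the two partners; each number in a solvent rests on single points at the gas-phase geometries and is set against the gas phase; 0.5 kcal/mol or less counts as about the same. For the saddle point of this step the calculation gives a barrier of 23.9 kcal/mol in the gas phase. In the conductor-like model acetonitrile raises the barrier by 0.6 kcal/mol and toluene raises it by 0.4 kcal/mol: the second counts as about the same as in the gas phase. C7 and C2 each keep their one hydrogen through the step. In SMD acetonitrile raises the barrier by 0.3 kcal/mol and toluene raises it by 0.4 kcal/mol: both count as about the same as in the gas phase. For each solvent the two continuum models, the conductor-like one and SMD, give barriers within 0.5 kcal/mol of each other. O4 and O8 both stay on N6 in the product as drawn. The charges are IAO charges. The labelled atoms are N6 with its oxygens O4 and O8 and the carbons C7 and C2, and at them O4-C7 and O8-C2 form, O4-N6 drops to a single bond, C7-C2 drops to a double bond, and N6-O8 is a single bond as drawn on both sides. The labelled atoms bear 0.41 e less charge, whatever its sign, at the transition state than at the reactant end of the path. Take 100 steps computed alike whose labelled atoms bear over 0.10 e less charge, signs aside, at the transition state: acetonitrile in the conductor-like model lowers the barrier in 31 of them, leaves it about the same in 36 and raises it in 33; this step is among the 33 with the higher barrier; in SMD acetonitrile leaves this step's barrier about the same.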